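`C[C:1](O)=[O:4].N=[C:2]=[NH:6]`

C1-N6 and O4-C2 are the two bonds to make. C1-O4 drops to a single bond and N6-C2 drops to a single bond; no bond breaks outright in this step. Reading the partners: in `C[C:1](=[O:4])O`, C1 is the carbonyl carbon and O4 the carbonyl oxygen, while the methyl group and the hydroxyl group stay on C1 throughout. In `N=[C:2]=[NH:6]`, C2 is the central carbon and N6 one of its two nitrogens; the other nitrogen keeps its double bond to C2 and stays outside the ring. The product `[H]/N=[C:2]1/[NH:6][C:1](C)(O)[O:4]1` is a four-membered ring, running C1, O4, C2, N6 in turn. The two new bonds close it.

At the saddle point the reacting atoms C1, O4, C2 and N6 form a ring of four atoms. This saddle point and the minima on both sides were optimised at B3LYP-D3(BJ)/def2-SVP. Every other level here is a single point on those geometries. Open questions for these notes: how high is this saddle point at the geometry's own level, what does each other level give for it, and how far and in which direction does each of them sit from that reference?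

The level is B3LYP-D3(BJ)/def2-SVP in the gas phase and the energies are given in electronic energy, unless something else is named; a barrier is counted from the separated molecules. The reference for everything below is a barrier in electronic energy above the separated molecules at B3LYP-D3(BJ)/def2-SVP in the gas phase that comes to 40.3 kcal/mol.

The single points come next, one level at a time. The calculation starts with a barrier in electronic energy above the separated molecules at B3LYP/def2-SVP//B3LYP-D3(BJ)/def2-SVP in the gas phase that comes to 44.2 kcal/mol. Next on my list is a barrier in electronic energy above the separated molecules at M06-2X/def2-TZVP//B3LYP-D3(BJ)/def2-SVP in the gas phase that comes to 44.1 kcal/mol. The remaining single point yields a barrier in electronic energy above the separated molecules at ωB97M-V/def2-TZVP//B3LYP-D3(BJ)/def2-SVP in the gas phase that comes to 42.7 kcal/mol.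

Now the shifts, in that same order of levels. Taking the reference as the baseline, set against B3LYP-D3(BJ)/def2-SVP, B3LYP/def2-SVP//B3LYP-D3(BJ)/def2-SVP raises the barrier, counted from the separated molecules, by 3.9 kcal/mol, both in electronic energy in the gas phase. For the second single point, set against B3LYP-D3(BJ)/def2-SVP, M06-2X/def2-TZVP//B3LYP-D3(BJ)/def2-SVP raises the barrier, counted from the separated molecules, by 3.7 kcal/mol, both in electronic energy in the gas phase. And for the third, set against B3LYP-D3(BJ)/def2-SVP, ωB97M-V/def2-TZVP//B3LYP-D3(BJ)/def2-SVP raises the barrier, counted from the separated molecules, by 2.4 kcal/mol, both in electronic energy in the gas phase.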